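Read the groups at the reacting atoms off the drawing: `CCC(=O)[CH2:5][N+:7]#[C-:9]>>CCC(=O)[CH2:5][C:9]#[N:7]`. On the left, C5 is a methylene carbon with two hydrogens, and it stands between a carbonyl group and N7. The carbonyl carbon also carries an ethyl group. N7 is tied to C5 and, by a triple bond, to the terminal carbon C9. N7 bears the formal plus charge and C9 the formal minus charge. As drawn, from left to right, this step is a rearrangement of an isocyanide to a nitrile.

Two bonds change, and both have C5 at one end. C5-C9 forms. C5-N7 breaks. As a matter of bookkeeping, C5 trades one neighbour for another: on the left it is held by nitrogen, on the right by carbon. Its two hydrogens and its bond to the carbonyl carbon stand on both sides of the arrow. The carbonyl group and the ethyl group are drawn the same way in both structures, and the link between N7 and C9 is drawn triple on both sides.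

What the pair of atoms does is swap places in the chain. C9, the terminal atom on the left, stands in the middle on the right, tied to C5 and to N7. N7, the middle atom on the left, is terminal on the right, with C9 as its one neighbour. The formal charges are gone from the right-hand structure.

The atoms count the same on each side: five carbons, one nitrogen and one oxygen. Reactant and product are therefore isomers, and the drawing shows one molecule with no partner or reagent. On the left the carbon chain runs through four carbons, from the methyl end of the ethyl group to C5, and stops at nitrogen. On the right C9 extends that chain to five carbons, with nitrogen at its end. To someone making such compounds, the reactant is a ketone with an isocyano group on C5, and the product is the same ketone with a cyano group there. In both structures the carbonyl carbon is the direct neighbour of C5, the atom that changes partners.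

Counted from the minimum at the reactant end of the path, the energies are electronic, at B3LYP-D3(BJ)/def2-SVP in the gas phase; how far a bond has come is measured by the share made of its change in Wiberg bond order from end to end of the path. The step has a barrier of 46.0 kcal/mol and a reaction energy of -20.6 kcal/mol. The saddle point in numbers: C5-C9 1.78 Å (bond order 0.57) and C5-N7 1.88 Å (bond order 0.42). 56%: so far, on the mean, the two forming and breaking bonds have come at the saddle point; over 195 steps of the class, computed alike, the median is 61%, and the middle eight tenths run from 53% to 62%: this step lies inside that span. Beside two other classes computed alike, from the most downhill on, each with its median reaction energy and the median of how far the bonds have come at its saddle points: a retro-Diels-Alder loss of dinitrogen from a 3,6-dihydropyridazine to a diene, 274 steps: -31.5 kcal/mol, 38%; this step's class, 195 steps: -19.3 kcal/mol, 61%; a 1,3-dipolar cycloaddition of nitrous oxide to an alkene, 71 steps: +0.9 kcal/mol, 42%. Within 8 points of the median of this step's class: there lie eight of ten or more of its steps, and so much a next step of the class has to allow for. At the more reliable ωB97M-V/def2-TZVP the median reaction energy for the 1,3-dipolar cycloaddition of nitrous oxide to an alkene would be about -5 kcal/mol in place of +0.9 kcal/mol, so over half of the steps counted for it are downhill, not uphill.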